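`Clc1ccc(-[c:7]2nc[cH:6][n:8][n:2]2)cc1.CCO[C:9]#[CH:5]`

Two bonds have to be made here, C7-C5 and C6-C9, and two have to be broken, C7-N2 and N8-C6: `Clc1ccc(-[c:7]2nc[cH:6][n:8][n:2]2)cc1.CCO[C:9]#[CH:5]>>CCO[c:9]1[cH:6]cn[c:7](-c2ccc(Cl)cc2)[cH:5]1.[N:8]#[N:2]`. The ring partner is `Clc1ccc(-[c:7]2nc[cH:6][n:8][n:2]2)cc1`, a six-membered ring with three nitrogen atoms in it. N2 and N8 are neighbours in that ring, C7 carries the chlorophenyl group and is bonded to N2, and C6 is bonded to N8. The other partner is the alkyne `[CH:5]#[C:9]OCC`, where C9 carries the ethoxy group and C5 is the end carbon with its hydrogen. C7 and C6 lie opposite each other in the ring, so the two alkyne carbons can bridge them, C5 onto C7 and C9 onto C6. Taking N2 and N8 out leaves a new six-membered ring with one nitrogen, `CCO[c:9]1[cH:6]cn[c:7](-c2ccc(Cl)cc2)[cH:5]1`, and those two nitrogen atoms come away as `N#N`. In the new ring C5 stands between C7 and C9, the ethoxy group stays on C9 and the chlorophenyl group stays on C7.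

As drawn, from left to right, this step is a Diels-Alder reaction of a triazine or pyridazine with an alkyne in which dinitrogen leaves in the same kinetic step. From the saddle point the path followed at this level leads down to the aromatic ring and dinitrogen and passes the bicyclic adduct's geometry without stopping at a minimum.

A word on the numbers. Unless the sentence names something else, read every energy as electronic energy at B3LYP-D3(BJ)/def2-SVP in the gas phase and every barrier as measured from the complex of the two partners. Likewise, bond orders are Wiberg bond orders in the IAO basis and charges are IAO charges.

Where does the transition state lie on the path? The transition state is reached at 15% of the stretch of the path in which the bonds change. The bonds to look at there are C7-C5 and C6-C9 on the making side and C7-N2 and N8-C6 on the breaking side. 15% into the stretch of the path in which the bonds change, the electronic energy at B3LYP-D3(BJ)/def2-SVP in the gas phase stands at 26.5 kcal/mol above the complex of the two partners; C7-C5 is 2.24 Å long (bond order 0.31), C6-C9 is 2.09 Å long (0.36), C7-N2 is 1.39 Å long (1.20), N8-C6 is 1.38 Å long (1.24).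

How high is the climb? The calculation puts the step at a 26.5 kcal/mol barrier at B3LYP-D3(BJ)/def2-SVP in the gas phase, in electronic energy, above the complex of the two partners. Beside it stands a 27.2 kcal/mol barrier at ωB97M-V/def2-TZVP//B3LYP-D3(BJ)/def2-SVP in the gas phase, in electronic energy, above the complex of the two partners.

How far along are the four bonds at the transition state? At the transition state the four forming and breaking bonds stand, on average, at 20% of their change in bond order; under 40% counts as early and over 60% as late, so it is early; the per cent of the stretch measures something else, the place on the way.

Do the new bonds and the breaking bonds change together or one after the other? Along the path N8-C6 lags behind C6-C9, and along the path C7-N2 lags behind C7-C5. For the new bonds, C7-C5 reaches half of its change at 28% of the stretch of the path in which the bonds change, and C6-C9 reaches half of its change at 24% of that stretch. For the breaking bonds, C7-N2 reaches half of its change at 71% of that stretch, and N8-C6 reaches half of its change at 71% of that stretch. The path runs in two stages through a single transition state, with no minimum between them.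

The ring bonds C7-N2 and N8-C6 are the ones to read at the next point. 75% into the stretch of the path in which the bonds change, the electronic energy at B3LYP-D3(BJ)/def2-SVP in the gas phase stands at 26.7 kcal/mol below the complex of the two partners; C7-C5 is 1.49 Å long (bond order 1.07), C6-C9 is 1.47 Å long (1.06), C7-N2 is 1.76 Å long (0.61), N8-C6 is 1.73 Å long (0.65).

From the point at 75% of that stretch the energy has 75.3 kcal/mol yet to fall to the minimum at the product end of the path. The calculation gives a reaction energy of -102.0 kcal/mol at B3LYP-D3(BJ)/def2-SVP in the gas phase, in electronic energy, between the minima at the two ends of the path.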